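`C[N:9](C[CH:6](C)[OH:1])[CH:4]=[O:7]`

Question: what does exchanging the methyl group on C6 for a hydroxy group do to the barrier and to the transition state of this double hydrogen transfer?

How high is the barrier in each member, and how far has each bond come at the top? In `C[CH:6]([OH:1])C[N:9](C)[CH:4]=[O:7]` and in `C[N:9]([CH:4]=[O:7])C[CH:6](O)[OH:1]` the same four bonds are at stake. H6 leaves C6 and goes to the formyl carbon C4: C6-H6 breaks and C4-H6 forms. H1 leaves O1 and goes to the formyl oxygen O7: O1-H1 breaks and O7-H1 forms. The products are `C[C:6](=[O:1])C[N:9](C)[CH2:4][OH:7]` and `C[N:9]([CH2:4][OH:7])C[C:6](=[O:1])O`. The varied group sits directly on C6, an atom that gives up a bond to hydrogen, and C6 is the neighbour of O1. Six of the named atoms form the ring of the transition state, with N9 outside it.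

A word on the energies: unless something else is named, an energy here is an electronic energy at ωB97M-V/def2-TZVP on geometries from B3LYP-D3(BJ)/def2-SVP in the gas phase, and a barrier is counted from the minimum at the reactant end of the path. For the barrier, the calculation finds that going from the methyl member to the hydroxy member lowers the barrier in electronic energy above the minimum at the reactant end of the path at ωB97M-V/def2-TZVP//B3LYP-D3(BJ)/def2-SVP in the gas phase by 5.0 kcal/mol, from 60.7 kcal/mol to 55.7 kcal/mol.

Now the transition states; bond orders are Wiberg bond orders in the IAO basis, at B3LYP-D3(BJ)/def2-SVP. The group stands on C6. The bond to ask about at the start is C6-H6: the share of its change in bond order that C6-H6 has made at the transition state of the hydroxy member, 44%, is smaller than that at the transition state of the methyl member, 50%. The same hydrogen is received by C4, and the share of its change in bond order that C4-H6 has made at the transition state of the methyl member, 46%, is larger than that at the transition state of the hydroxy member, 39%. Next comes the hydroxyl hydrogen on the neighbouring O1, where the share of its change in bond order that O1-H1 has made at the transition state of the hydroxy member, 68%, is larger than that at the transition state of the methyl member, 62%. At its receiving end, the share of its change in bond order that O7-H1 has made at the transition state of the hydroxy member, 68%, is larger than that at the transition state of the methyl member, 62%.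

Which bonds are further along within each member? In the methyl member C6-H6 and C4-H6 are about equally far along at the transition state of the methyl member, and O1-H1 and O7-H1 are about equally far along at the transition state of the methyl member. In the hydroxy member O1-H1 and O7-H1 are about equally far along at the transition state of the hydroxy member. Between its two transfers, at the transition state of the hydroxy member, O1-H1 is further along than C6-H6, and at the transition state of the hydroxy member, O7-H1 is further along than C4-H6.

How evenly do the four bonds change? In the computed bond orders the synchronicity at the transition state of the hydroxy member, 0.84, is smaller than that at the transition state of the methyl member, 0.91. As an average, the mean share of their change in bond order that the four forming and breaking bonds have made at the transition state of the methyl member, 55%, and that at the transition state of the hydroxy member, 55%, are about the same. On the position along the path, the transition state is central in both members.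

Where does the step end? The reaction energy in electronic energy between the minima at the two ends of the path at ωB97M-V/def2-TZVP//B3LYP-D3(BJ)/def2-SVP in the gas phase for the methyl member, 18.8 kcal/mol, is higher than that for the hydroxy member, 5.5 kcal/mol.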